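Start with what sits on and next to the reacting atoms, as drawn in this reaction: `[F:2][C:1][F:3].CC(C)(c1cc(F)cc(F)c1)[C:4]#[CH:5]>>CC(C)(c1cc(F)cc(F)c1)[C:4]1=[CH:5][C@:1]1([F:2])[F:3]`. The step drawn here, read from left to right, is an addition of a singlet carbene to an alkyne (a cyclopropene forms).

What do you see on the left? You have two molecules. The small one, `[F:2][C:1][F:3]`, is difluorocarbene: its carbon, C1, has two bonds, one to F2 and one to F3, and you find no hydrogen on it. The other, `[CH:5]#[C:4]C(C)(C)c1cc(F)cc(F)c1`, is a terminal alkyne, with C4 and C5 joined by a triple bond. What does C5 carry? One hydrogen. What does C4 carry? One carbon substituent, and that carbon bears two methyl groups and a phenyl ring. Look at that ring and you find fluorine at both positions meta to its point of attachment.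

Now turn to the right-hand side. You have one molecule there, `CC(C)([C:4]1=[CH:5][C:1]1([F:2])[F:3])c1cc(F)cc(F)c1`, and it holds a three-membered ring. Which atoms make up that ring? C1, C4 and C5. Which bonds are new? C1-C5 forms and C1-C4 forms, each a new bond from the carbene carbon to an alkyne carbon. Which bonds are gone? Between these labelled atoms, none: C5-C4 is drawn triple on the left and double on the right. And how many bonds does C1 have on this side? Four, to C4, C5, F2 and F3.

Reaction energies are differences between the separate, relaxed molecules of the two sides; one set of geometries, optimised at B3LYP-D3(BJ)/def2-SVP, serves both levels; electronic energies in the gas phase are used throughout.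

At B3LYP-D3(BJ)/def2-SVP this step's reaction energy is -57.6 kcal/mol; at ωB97M-V/def2-TZVP it is -50.8 kcal/mol: the reaction energy shifts by +6.8 kcal/mol.

Within the class, over 239 counted steps, the median shift is +6.1 kcal/mol, with eight of ten between +5.0 kcal/mol and +7.3 kcal/mol; this step, one of those counted, lies inside that span.

With a further step of this class in hand, the class's rule gives its reaction energy at ωB97M-V/def2-TZVP as the one at B3LYP-D3(BJ)/def2-SVP plus 6.1 kcal/mol, allowing 1.2 kcal/mol (how far the span above reaches from its median); it is the shift's spread that the margin measures: how near either level comes to the true value is another matter.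

For this step the rule yields -57.6 kcal/mol plus 6.1 kcal/mol, that is -51.5 kcal/mol, where ωB97M-V/def2-TZVP gives -50.8 kcal/mol; the difference, 0.7 kcal/mol, is inside the margin.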